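What can be read off the drawings before any number is asked for? The azide `C[N:3]=[N+:7]=[N-:9]` carries a methyl group on N3, while N9 at the other end bears nothing but its formal negative charge, and the central N7 is formally positive. The alkene `C[C:2](C)=[CH2:8]` has two methyl groups on C2 and only hydrogens on C8. Each partner thus has a substituted end and a bare end, and there are two ways to bring them face to face.

Which bonds does each way need? On the substituted carbon at terminal nitrogen path, N3-C8 forms and N9-C2 forms, and the ring `C[N:3]1[CH2:8][C:2](C)(C)[N:9]=[N:7]1` results. On the substituted carbon at substituted nitrogen path, N3-C2 forms and N9-C8 forms, and the ring is `CN1N=NCC1(C)C`. Both products are rings of five atoms with the same atoms in them; they differ in which nitrogen sits next to the carbon with the two methyl groups.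

What would one say from the structures alone? The forecaster reasoned that the two methyl groups on C2 should push the electron density of the double bond toward C8. It thought that N9 would be the electron-seeking end of the azide and that N3 would be the electron-giving end. The matched pairing should then be C8 with N9 and C2 with N3. The forecaster argued that positive character growing on C2 would be steadied by its two methyl groups. Against this it expected the methyl group on N3 to come close to those on C2, but it judged that this price would be small. The forecaster expected that the substituted carbon at substituted nitrogen path would have the lower barrier by a small margin.

A comparison of barriers needs a convention: what follows is electronic energy at ωB97M-V/def2-TZVP on geometries from B3LYP-D3(BJ)/def2-SVP in the gas phase wherever nothing else is named, with each barrier counted from the separated molecules. On the barriers themselves, the blind forecast that the substituted carbon at substituted nitrogen path would have the lower barrier does not hold: the barrier in electronic energy above the separated molecules at ωB97M-V/def2-TZVP//B3LYP-D3(BJ)/def2-SVP in the gas phase on the substituted carbon at substituted nitrogen path, 21.1 kcal/mol, and that on the substituted carbon at terminal nitrogen path, 21.9 kcal/mol, are about the same.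

How wide is the gap, then? In the computed energies the barrier in electronic energy above the separated molecules at ωB97M-V/def2-TZVP//B3LYP-D3(BJ)/def2-SVP in the gas phase of the substituted carbon at terminal nitrogen path and that of the substituted carbon at substituted nitrogen path lie 0.8 kcal/mol apart, which counts as about the same.

What has to be known next is how the two saddle points look, and in both of them the reacting atoms form a ring of five atoms. Where the substituted carbon meets the terminal nitrogen, N3-C8 at the transition state of the substituted carbon at terminal nitrogen path, 2.16 Å, and N9-C2, 2.18 Å, are about the same. Distances alone do not tell how much bond there is, and a measure is needed: by bond order is meant the Wiberg bond order in the IAO basis, at B3LYP-D3(BJ)/def2-SVP. By that measure N3-C8 has covered 34% of the way to its product bond order at the transition state of the substituted carbon at terminal nitrogen path, and N9-C2 has covered 34% of the way to its product bond order.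

And the other saddle point? There N9-C8 at the transition state of the substituted carbon at substituted nitrogen path, 2.12 Å, is shorter than N3-C2, 2.20 Å. For the same two contacts, N3-C2 has covered 30% of the way to its product bond order at the transition state of the substituted carbon at substituted nitrogen path, and N9-C8 has covered 38% of the way to its product bond order. As to where the saddle points lie between the two sides, the transition state is early in both paths.

Do the products differ in energy? The optimised structures show that the reaction energy in electronic energy between the separate, relaxed molecules of the two sides at ωB97M-V/def2-TZVP//B3LYP-D3(BJ)/def2-SVP in the gas phase on the substituted carbon at substituted nitrogen path, -31.1 kcal/mol, is higher than that on the substituted carbon at terminal nitrogen path, -32.4 kcal/mol.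

Does the nearness of the barriers hang on the level chosen for the energies? At the level of the geometries, the barrier in electronic energy above the separated molecules at B3LYP-D3(BJ)/def2-SVP in the gas phase on the substituted carbon at substituted nitrogen path, 14.8 kcal/mol, and that on the substituted carbon at terminal nitrogen path, 15.7 kcal/mol, are about the same.

What remains is the question the fork posed at the start, and the calculation's answer to it is that the substituted carbon at substituted nitrogen path and the substituted carbon at terminal nitrogen path lie too close to name a winner.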